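Start with the drawing: `C[C:8](=[O:6])[O:4][C@H:5](C(F)(F)F)[CH2:2][N+](=O)[O-]>>C[C:8]([OH:6])=[O:4].O=[N+]([O-])/[CH:2]=[CH:5]/C(F)(F)F`. C5 carries the ester oxygen O4, a trifluoromethyl group and a hydrogen. Its neighbour C2 carries the nitro group and H2. O6 is the carbonyl oxygen of the ester group, on C8.

Matching the two sides, H2-C2 breaks, C5-O4 breaks, and H2-O6 forms. C2-C5 rises to a double bond, O4-C8 rises to a double bond, and C8-O6 drops to a single bond. One molecule goes in and two come out.

The step drawn here, read from left to right, is an ester pyrolysis (syn elimination of an acid from a carboxylic or carbonic ester).

The saddle point and the minima on both sides were optimised at B3LYP-D3(BJ)/def2-SVP, and at the saddle point the reacting atoms form a ring of six atoms. Every other level is a single point on these optimised structures. How high is the saddle point above the ester? What does each other level give for that climb, and for the energy of the two products? How far does each barrier stand from the value at the geometry's own level?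

The setting, unless another is named: electronic energy, B3LYP-D3(BJ)/def2-SVP, the gas phase, with a barrier measured from the reactant at its lowest located minimum. To reach the saddle point, the ester has to pay a barrier of 40.1 kcal/mol at B3LYP-D3(BJ)/def2-SVP in the gas phase, in electronic energy, above the reactant at its lowest located minimum. The first single point, with the basis set unchanged and the dispersion term taken off, comes to a barrier of 40.6 kcal/mol at B3LYP/def2-SVP//B3LYP-D3(BJ)/def2-SVP in the gas phase, in electronic energy, above the reactant at its lowest located minimum. The next two levels share a functional and differ in basis set. The first of them gives a barrier of 44.5 kcal/mol at M06-2X/6-311+G(d,p)//B3LYP-D3(BJ)/def2-SVP in the gas phase, in electronic energy, above the reactant at its lowest located minimum. The second gives a barrier of 44.3 kcal/mol at M06-2X/def2-TZVP//B3LYP-D3(BJ)/def2-SVP in the gas phase, in electronic energy, above the reactant at its lowest located minimum. Two further levels close the list, each with its own functional and basis set. One of them yields a barrier of 43.6 kcal/mol at ωB97X-D/6-311+G(d,p)//B3LYP-D3(BJ)/def2-SVP in the gas phase, in electronic energy, above the reactant at its lowest located minimum. The other yields a barrier of 43.6 kcal/mol at ωB97M-V/def2-TZVP//B3LYP-D3(BJ)/def2-SVP in the gas phase, in electronic energy, above the reactant at its lowest located minimum.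

Now the products, taken in the same order. The geometry's own level has a 22.4 kcal/mol reaction energy at B3LYP-D3(BJ)/def2-SVP in the gas phase, in electronic energy, between the separate, relaxed molecules of the two sides. With the dispersion term taken off, the calculation has a 17.5 kcal/mol reaction energy at B3LYP/def2-SVP//B3LYP-D3(BJ)/def2-SVP in the gas phase, in electronic energy, between the separate, relaxed molecules of the two sides. The pair sharing a functional gives a 21.7 kcal/mol reaction energy at M06-2X/6-311+G(d,p)//B3LYP-D3(BJ)/def2-SVP in the gas phase, in electronic energy, between the separate, relaxed molecules of the two sides and a 20.5 kcal/mol reaction energy at M06-2X/def2-TZVP//B3LYP-D3(BJ)/def2-SVP in the gas phase, in electronic energy, between the separate, relaxed molecules of the two sides. The final pair gives a 19.6 kcal/mol reaction energy at ωB97X-D/6-311+G(d,p)//B3LYP-D3(BJ)/def2-SVP in the gas phase, in electronic energy, between the separate, relaxed molecules of the two sides and a 20.2 kcal/mol reaction energy at ωB97M-V/def2-TZVP//B3LYP-D3(BJ)/def2-SVP in the gas phase, in electronic energy, between the separate, relaxed molecules of the two sides.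

Back to the barrier, level by level. At B3LYP-D3(BJ)/def2-SVP, in electronic energy, the D3(BJ) dispersion term moves the barrier, counted from the reactant at its lowest located minimum, by 0.5 kcal/mol: the two values count as about the same. For the first basis set of the shared functional, with B3LYP-D3(BJ)/def2-SVP as the reference, M06-2X/6-311+G(d,p)//B3LYP-D3(BJ)/def2-SVP gives a barrier, counted from the reactant at its lowest located minimum, that is 4.4 kcal/mol higher, in electronic energy in the gas phase. For its second basis set, with B3LYP-D3(BJ)/def2-SVP as the reference, M06-2X/def2-TZVP//B3LYP-D3(BJ)/def2-SVP gives a barrier, counted from the reactant at its lowest located minimum, that is 4.2 kcal/mol higher, in electronic energy in the gas phase. Turning to the final pair, with B3LYP-D3(BJ)/def2-SVP as the reference, ωB97X-D/6-311+G(d,p)//B3LYP-D3(BJ)/def2-SVP gives a barrier, counted from the reactant at its lowest located minimum, that is 3.5 kcal/mol higher, in electronic energy in the gas phase. The list closes with this: with B3LYP-D3(BJ)/def2-SVP as the reference, ωB97M-V/def2-TZVP//B3LYP-D3(BJ)/def2-SVP gives a barrier, counted from the reactant at its lowest located minimum, that is 3.5 kcal/mol higher, in electronic energy in the gas phase.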